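Let us begin with what the forecaster could see: the structures, the bonds that change, the level, the medium and what was asked. It could see no number of the calculation. We write the step on the board as drawn: `[CH:1]#[N+:3][S-:4].O=C(c1ccco1)[CH:7]=[CH2:6]>>O=C(c1ccco1)[C@H:7]1[S:4][N:3]=[CH:1][CH2:6]1`. As drawn, from left to right, this step is a 1,3-dipolar cycloaddition of a nitrile sulfide to an alkene. Here partner A is `[CH:1]#[N+:3][S-:4]`, which bears C1, N3 and S4, and partner B is `[CH2:6]=[CH:7]C(=O)c1ccco1`, which bears C6 and C7.

Now we read the drawing slowly. C1 carries its hydrogen and a triple bond to N3, N3 carries the formal positive charge, and S4 carries the formal negative charge. C6 is the methylene end of the double bond, and C7 bears the carbonyl group with its furan ring. Two bonds form, C1-C6 and S4-C7. The product carries a five-membered ring, with sulfur bonded to nitrogen.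

The forecaster reasoned from the orbitals of the two partners. It reasoned that C6 should carry the largest coefficient of the empty orbital and, mistakenly, that C1 should carry the largest coefficient of the filled one, which in a nitrile sulfide is largest on the sulfur. It pictured C1-C6 at the saddle point as stretched beyond a bond yet partly formed. It judged sulfur large and soft and C7 the less electrophilic carbon, and it expected S4-C7 to be still long at that point. The forecaster reasoned that a step this exothermic should have an early transition state, since two strong bonds would form from a reactive dipole. For the height of the climb, it reasoned that the acyl group should narrow the gap between the filled orbital of the dipole and the empty orbital of the alkene. It thought nitrile sulfides reactive dipoles by nature. Both points should keep the barrier somewhat under that of a plain alkene.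

So we turn to the calculation and stay with geometry for a while. Take the new carbon-carbon bond: the optimised structure has C1-C6 at 2.25 Å at the transition state. The forecast of 2.22 Å for C1-C6 was 0.03 Å too short, which counts as a hit. Now the contact between sulfur and carbon, where the same structure shows S4-C7 at 2.91 Å. The forecast of 2.60 Å for S4-C7 was 0.31 Å too short. For scale, the ring closes with C1-C6 at 1.51 Å at the product end of the path and S4-C7 at 1.88 Å.

How far have the new bonds come on the way to the ring? By bond order is meant the Wiberg bond order in the IAO basis, by charge the IAO charge, at B3LYP-D3(BJ)/def2-SVP. On that count the structure has a C1-C6 bond order of 0.27 at the transition state and an S4-C7 bond order of 0.17. C1-C6 stands at 26% of its change in bond order, and S4-C7 stands at 18% of its change in bond order. On average the two forming bonds stand at 22% of their change in bond order. The blind forecast that the transition state would be early holds: this is an early transition state.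

We look inside the partners too, where the structure has a C1-N3 bond order of 2.25 at the transition state and a C6-C7 bond order of 1.65. Along the path the bonds change in one stage. The saddle point has a single imaginary frequency of 320i cm-1. Of the stretching of the two forming bonds in the imaginary mode, C1-C6 makes up 88%, and of the stretching of the two forming bonds in the imaginary mode, S4-C7 makes up 12%.

Next come the frontier orbitals of the two partners. The gap from the HOMO of partner B to the LUMO of partner A at B3LYP-D3(BJ)/def2-SVP, 6.1 eV, is larger than the gap from the HOMO of partner A to the LUMO of partner B at B3LYP-D3(BJ)/def2-SVP, 4.1 eV. As for charge, partner A has given up 0.07 e of charge at the transition state, and partner B has taken up 0.07 e of charge at the transition state.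

Now the energies. Energies are given in electronic energy at ωB97M-V/def2-TZVP//B3LYP-D3(BJ)/def2-SVP in the gas phase, unless something else is named, and a barrier is counted from the separated molecules. Bending the two partners into shape comes at a price: the electronic distortion energy of partner A at B3LYP-D3(BJ)/def2-SVP in the gas phase, 9.6 kcal/mol, is larger than that of partner B, 2.4 kcal/mol. Against that price stands an electronic interaction energy of -12.9 kcal/mol between the two distorted partners at the transition state at B3LYP-D3(BJ)/def2-SVP in the gas phase. Across the whole step the calculation arrives at a reaction energy of -54.6 kcal/mol in electronic energy between the separate, relaxed molecules of the two sides at ωB97M-V/def2-TZVP//B3LYP-D3(BJ)/def2-SVP in the gas phase. For the climb itself we write down a barrier in electronic energy above the separated molecules at ωB97M-V/def2-TZVP//B3LYP-D3(BJ)/def2-SVP in the gas phase that comes to 3.8 kcal/mol. The blind forecast of 10.5 kcal/mol for the barrier in electronic energy above the separated molecules at ωB97M-V/def2-TZVP//B3LYP-D3(BJ)/def2-SVP in the gas phase was 6.7 kcal/mol too high.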